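Two bonds have to break in `C/C(C1OCCO1)=[C:6]1/[CH2:2][C:4](=O)[O:7]1>>CC(C1OCCO1)=[C:6]=[CH2:2].O=[C:4]=[O:7]`: C2-C4 and O7-C6. No bond forms between atoms that start apart. As drawn, from left to right, this step is a loss of carbon dioxide from a 4-alkylidene beta-lactone to an allene. The reactant `C/C(=[C:6]1/[CH2:2][C:4](=O)[O:7]1)C1OCCO1` is built on a four-membered ring of C2, C4, O7 and C6. C2 is a methylene carbon bonded to C4 and C6. C4 is the carbonyl carbon of the lactone: it bears an exocyclic oxygen atom and is bonded to the ring oxygen O7, which links it to C6. C6 carries an exocyclic carbon-carbon double bond, and the other carbon of that bond bears a methyl group and a five-membered ring holding two oxygen atoms, attached through the ring carbon that stands between those oxygens. The two bonds that break lie on opposite sides of the four-membered ring, which opens into two fragments, one holding C2 and C6, the other C4 and O7. C2-C6 rises to a double bond, and C4-O7 rises to a double bond. The first fragment is the allene `[CH2:2]=[C:6]=C(C)C1OCCO1`, in which C6 bears two double bonds, one of them to C2. The second is carbon dioxide `O=[C:4]=[O:7]`, in which C4 bears two double bonds to oxygen. One level throughout, B3LYP-D3(BJ)/def2-SVP, geometries and harmonic frequencies included; 298.15 K, an ideal gas at 1 atm; in this class one molecule passes through the saddle point; each barrier is taken from the reactant at its lowest located minimum. A free energy of activation holds more than the electronic barrier: the changes in zero-point energy and thermal enthalpy, and the entropy change times minus the temperature. The electronic barrier of this step, 46.4 kcal/mol, becomes 42.3 kcal/mol in free energy: the correction amounts to -4.1 kcal/mol. One molecule keeps its translation and nearly all its rotation: the entropy term alone comes to -1.7 kcal/mol. 60 of this class's steps give a median correction of -3.9 kcal/mol; their middle four fifths span -4.5 kcal/mol to -3.1 kcal/mol; the step told here lies inside that range. For a further step of the class: its electronic barrier less 3.9 kcal/mol, margin 0.8 kcal/mol: enough in at least four of five counted steps. What the median correction gives here, 42.5 kcal/mol, misses the computed 42.3 kcal/mol by 0.2 kcal/mol: inside the margin.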